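Notes to self, on how many numbers one saddle point can carry. Reading `Br[C:1]#[N+:8][O-:5].CN(C)[C:9]#[C:2]C>>CN(C)[c:9]1[o:5][n:8][c:1](Br)[c:2]1C` from the left: bromine sits on C1, and C1 is triple-bonded to N8, which carries O5 with its negative charge. In the other partner, `C[C:2]#[C:9]N(C)C`, the dimethylamino group sits on C9 and a methyl group on C2, with a triple bond between those two carbons. Two bonds form, C1-C2 and O5-C9. The product, `Cc1c(Br)noc1N(C)C`, has a five-membered ring with oxygen and nitrogen as neighbours.

As drawn, from left to right, this step is a 1,3-dipolar cycloaddition of a nitrile oxide to an alkyne.

The forecaster reasoned that the dimethylamino group would polarize the alkyne. The forecaster expected C2 to carry negative charge and C9 to be electron-poor. The forecaster judged that C1-C2 and O5-C9 would join the oppositely polarized ends of both partners, so the barrier should lie below that of an unactivated alkyne. The forecaster thought bromine on C1 would make the nitrile oxide a better acceptor. The methyl on C2 should have a small effect. A barrier counted from the complex should be larger than one counted from the separated reactants. The forecaster expected the reaction to release energy because two triple bonds would give way to a ring with two new sigma bonds. The amino and bromo substituents should add stabilization by conjugating with that ring.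

How high is the climb? The setting, unless another is named: electronic energy, ωB97M-V/def2-TZVP//B3LYP-D3(BJ)/def2-SVP, the gas phase, with a barrier measured from the complex of the two partners. The calculation gives a 13.4 kcal/mol barrier above the complex of the two partners, in electronic energy at ωB97M-V/def2-TZVP//B3LYP-D3(BJ)/def2-SVP in the gas phase. The blind forecast of 8.0 kcal/mol for the barrier in electronic energy above the complex of the two partners at ωB97M-V/def2-TZVP//B3LYP-D3(BJ)/def2-SVP in the gas phase proved 5.4 kcal/mol too low.

Now the kinds of energy, one at a time, for this same saddle point. Zero-point energy brings a 13.4 kcal/mol barrier above the complex of the two partners, in electronic energy with zero-point energy at ωB97M-V/def2-TZVP//B3LYP-D3(BJ)/def2-SVP in the gas phase. Enthalpy comes next, with a 12.2 kcal/mol barrier above the complex of the two partners, in enthalpy at ωB97M-V/def2-TZVP//B3LYP-D3(BJ)/def2-SVP in the gas phase. The free energy stands at a 16.4 kcal/mol barrier above the complex of the two partners, in free energy (harmonic, 1 atm) at ωB97M-V/def2-TZVP//B3LYP-D3(BJ)/def2-SVP in the gas phase. The low modes get their own treatment in a 15.3 kcal/mol barrier above the complex of the two partners, in free energy (low modes after Grimme, 1 atm) at ωB97M-V/def2-TZVP//B3LYP-D3(BJ)/def2-SVP in the gas phase.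

A standard state is the reference pressure or concentration at which each species is counted in a free energy. Changing it gives a 16.4 kcal/mol barrier above the complex of the two partners, in free energy (harmonic, 1 M) at ωB97M-V/def2-TZVP//B3LYP-D3(BJ)/def2-SVP in the gas phase and a 15.3 kcal/mol barrier above the complex of the two partners, in free energy (low modes after Grimme, 1 M) at ωB97M-V/def2-TZVP//B3LYP-D3(BJ)/def2-SVP in the gas phase.

Now the level of theory. Level after level on the same structures (the saddle point and the minima on both sides, from B3LYP-D3(BJ)/def2-SVP), the barrier in electronic energy above the complex of the two partners in the gas phase reads 7.8 kcal/mol at B3LYP-D3(BJ)/def2-SVP, 8.6 kcal/mol at PBE0-D3(BJ)/def2-SVP, 8.4 kcal/mol at PBE0-D3(BJ)/def2-TZVP, 13.2 kcal/mol at ωB97X-D/def2-SVP and 13.4 kcal/mol at ωB97M-V/def2-TZVP. Taking the shifts in turn, going from B3LYP-D3(BJ)/def2-SVP to PBE0-D3(BJ)/def2-SVP//B3LYP-D3(BJ)/def2-SVP, in electronic energy in the gas phase, moves the barrier, counted from the complex of the two partners, by 0.8 kcal/mol: the two values count as about the same. Next, going from B3LYP-D3(BJ)/def2-SVP to PBE0-D3(BJ)/def2-TZVP//B3LYP-D3(BJ)/def2-SVP, in electronic energy in the gas phase, moves the barrier, counted from the complex of the two partners, by 0.6 kcal/mol: the two values count as about the same. Then, going from B3LYP-D3(BJ)/def2-SVP to ωB97X-D/def2-SVP//B3LYP-D3(BJ)/def2-SVP, in electronic energy in the gas phase, raises the barrier, counted from the complex of the two partners, by 5.4 kcal/mol.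

Last, where the step leads. The calculation also has a reaction energy of -85.4 kcal/mol between the minima at the two ends of the path, in electronic energy at B3LYP-D3(BJ)/def2-SVP in the gas phase. The step ends at a reaction energy of -92.6 kcal/mol between the minima at the two ends of the path, in electronic energy at ωB97M-V/def2-TZVP//B3LYP-D3(BJ)/def2-SVP in the gas phase. The blind forecast of -75.0 kcal/mol for the reaction energy in electronic energy between the minima at the two ends of the path at ωB97M-V/def2-TZVP//B3LYP-D3(BJ)/def2-SVP in the gas phase proved 17.6 kcal/mol too high.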